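`CC(C)[C:5]#[N+:3][O-:8].C[C:6](Br)=[CH2:4]`

Two bonds have to be made in this reaction, C5-C6 and O8-C4; none is broken as drawn. The partners are `CC(C)[C:5]#[N+:3][O-:8]`, in which C5 carries an isopropyl group and is joined through N3 to the formally negative O8, and `C[C:6](Br)=[CH2:4]`, in which C6 carries a methyl group and a bromine atom while C4 is a plain methylene end. In the product `CC(C)[C:5]1=[N:3][O:8][CH2:4][C@@:6]1(C)Br` the atoms C5, N3, O8, C4 and C6 make up a five-membered ring. Within that ring C5-N3 drops to a double bond and C6-C4 drops to a single bond. The bromine and the methyl group remain on C6, which is now a stereocentre bonded to C5.

The drawn structures fix what is made; they leave open how the change is spread along the path. Three questions can be put. Does the path run through one stage or through several? Where in the bond changes does the transition state lie? And how high is the barrier?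

Some conventions are needed before any value is quoted. For the bonding analysis, charges are IAO charges and bond orders are Wiberg bond orders in the IAO basis. For the energies, unless something else is named, an energy here is an electronic energy at B3LYP-D3(BJ)/def2-SVP in the gas phase, and a barrier is counted from the complex of the two partners.

On the question of stages, the path has a single stage. The reacting atoms form a ring of five atoms at the transition state, and the two contacts that close this ring are the quantities to watch from the reactant end onward. The point to examine on the reactant side of the summit shows the two ends of the alkene facing C5 and O8: 26% into the stretch of the path in which the bonds change, the electronic energy at B3LYP-D3(BJ)/def2-SVP in the gas phase stands at 18.0 kcal/mol above the complex of the two partners; C5-C6 is 2.31 Å long (bond order 0.19), O8-C4 is 2.32 Å long (0.18).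

The next thing to locate is the summit itself. In the calculation, the transition state lies at 36% of the stretch of the path in which the bonds change, and judged by how far the bond changes have come, the transition state is early.

Beyond the summit the same two contacts remain the ones to look at, now on the product side. 51% into the stretch of the path in which the bonds change, the electronic energy at B3LYP-D3(BJ)/def2-SVP in the gas phase stands at 15.9 kcal/mol above the complex of the two partners; C5-C6 is 2.02 Å long (bond order 0.54), O8-C4 is 2.10 Å long (0.45). For each of the two new bonds the calculation also marks its own midpoint: C5-C6 is half changed at 49% of the stretch of the path in which the bonds change, and O8-C4 is half changed at 53% of that stretch. What these positions imply for a sequence of the two closures is left open here.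

There remains the height of the barrier. The path's own summit corresponds to a 19.3 kcal/mol barrier in electronic energy above the complex of the two partners at B3LYP-D3(BJ)/def2-SVP in the gas phase. A single-point evaluation on the same geometries yields a 22.1 kcal/mol barrier in electronic energy above the complex of the two partners at ωB97M-V/def2-TZVP//B3LYP-D3(BJ)/def2-SVP in the gas phase.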